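`C=C/C=C/[c:1]1o[cH:4][cH:3][cH:9]1.O=C1C=C(Br)C(=O)[CH:7]=[CH:6]1`

Look at the ring of six atoms in which the bonds change: C1, C9, C3, C4, C6 and C7. Here is the reaction as drawn, with those atoms labelled: `C=C/C=C/[c:1]1o[cH:4][cH:3][cH:9]1.O=C1C=C(Br)C(=O)[CH:7]=[CH:6]1>>C=C/C=C/[C@:1]12O[C@H:4]([CH:3]=[CH:9]1)[C@H:6]1C(=O)C=C(Br)C(=O)[C@@H:7]21`. As drawn, from left to right, this step is a Diels-Alder reaction.

What do you see on the left? One partner, `C=C/C=C/c1ccco1`, is a five-membered ring with one oxygen atom, and a four-carbon chain with two double bonds hangs on a ring carbon next to that oxygen. The other partner, `O=C1C=CC(=O)C(Br)=C1`, is a six-membered ring with two carbonyl groups and one bromine.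

Now follow the labels. C1 carries the chain, and C4 is the other carbon bonded to the oxygen. C7 and C6 are the two carbons of the ring double bond that bears no bromine. Going to the right, C1-C7 forms, and C4-C6 forms as well. C1-C9 drops to a single bond, C3-C4 drops to a single bond, and C7-C6 drops to a single bond, while C9-C3 rises to a double bond. The saddle point between the two sides is exo.

So what do you ask next? How high is the climb to that saddle point? Does the number stay put when the level of theory changes? And where does the step end? Keep in mind that one saddle point can carry several barrier numbers, all correct, so you must always say which one you quote.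

Before any energy, note the setting, unless another is named: electronic energy, ωB97M-V/def2-TZVP//B3LYP-D3(BJ)/def2-SVP, the gas phase, with a barrier measured from the separated molecules. How high, then? The calculation finds a 14.0 kcal/mol barrier at ωB97M-V/def2-TZVP//B3LYP-D3(BJ)/def2-SVP in the gas phase, in electronic energy, above the separated molecules.

What happens when you change the level? Level after level on the same structures (the saddle point and the minima on both sides, from B3LYP-D3(BJ)/def2-SVP), the barrier in electronic energy above the separated molecules in the gas phase reads 9.3 kcal/mol at B3LYP-D3(BJ)/def2-SVP, 8.5 kcal/mol at B3LYP-D3(BJ)/6-31G(d), 15.7 kcal/mol at ωB97X-D/def2-TZVP and 14.0 kcal/mol at ωB97M-V/def2-TZVP. Now compare two of these with the level that produced the geometries. For the first, going from B3LYP-D3(BJ)/def2-SVP to B3LYP-D3(BJ)/6-31G(d)//B3LYP-D3(BJ)/def2-SVP, in electronic energy in the gas phase, moves the barrier, counted from the separated molecules, by 0.8 kcal/mol: the two values count as about the same. For the second, going from B3LYP-D3(BJ)/def2-SVP to ωB97X-D/def2-TZVP//B3LYP-D3(BJ)/def2-SVP, in electronic energy in the gas phase, raises the barrier, counted from the separated molecules, by 6.4 kcal/mol.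

Now for where the step leads. The step shows a 10.4 kcal/mol reaction energy at B3LYP-D3(BJ)/def2-SVP in the gas phase, in electronic energy, between the minima at the two ends of the path. It also shows a -0.1 kcal/mol reaction energy at ωB97M-V/def2-TZVP//B3LYP-D3(BJ)/def2-SVP in the gas phase, in electronic energy, between the minima at the two ends of the path.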